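Start with nothing but the drawing: `CO[C@:4]1(c2ccoc2)[CH:7]=[CH:1][C:9]1=O>>CO/[C:4](c1ccoc1)=[CH:7]\[CH:1]=[C:9]=O`. The reactant holds a four-membered ring of carbon atoms, one of them a carbonyl carbon. C4 carries a methoxy group and a furan ring, and it stands next to the carbonyl carbon C9. The other ring neighbour of C4 is C7, which is joined by a double bond to C1, and C1 is bonded in turn to C9. As drawn, from left to right, this step is an electrocyclic ring opening of a cyclobutenone to a vinylketene. What has to change? C9-C4 breaks. C9-C1 rises to a double bond, C7-C4 rises to a double bond, and C1-C7 drops to a single bond. The methoxy group and the furan ring stay on C4.

None of that says what the step costs. How high is the saddle point between the two ends? Counted from which minimum, in which kind of energy, by which method? When someone quotes "the barrier", is it one number? A value means something only with those choices named: here the level is ωB97M-V/def2-TZVP//B3LYP-D3(BJ)/def2-SVP in the gas phase, energies are told in electronic energy and a barrier is measured from the reactant at its lowest located minimum, save where something else is named. The saddle point of this step has a barrier of 33.7 kcal/mol above the reactant at its lowest located minimum, in electronic energy at ωB97M-V/def2-TZVP//B3LYP-D3(BJ)/def2-SVP in the gas phase.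

Is that figure tied to the method that scored it? The test is to keep every structure in place and evaluate the energy again by other methods. With the saddle point and the minima on both sides kept as optimised at B3LYP-D3(BJ)/def2-SVP, the barrier in electronic energy above the reactant at its lowest located minimum in the gas phase comes to 27.0 kcal/mol at B3LYP-D3(BJ)/def2-SVP, 32.0 kcal/mol at M06-2X/def2-TZVP, 29.9 kcal/mol at PBE0-D3(BJ)/def2-SVP, 33.9 kcal/mol at ωB97X-D/6-311+G(d,p) and 33.7 kcal/mol at ωB97M-V/def2-TZVP. The geometries came from one of those levels, and that one is the reference to ask about. How far do the others stand from it? For this step, set against B3LYP-D3(BJ)/def2-SVP, PBE0-D3(BJ)/def2-SVP//B3LYP-D3(BJ)/def2-SVP raises the barrier, counted from the reactant at its lowest located minimum, by 2.9 kcal/mol; both barriers are in electronic energy in the gas phase. Next, set against B3LYP-D3(BJ)/def2-SVP, M06-2X/def2-TZVP//B3LYP-D3(BJ)/def2-SVP raises the barrier, counted from the reactant at its lowest located minimum, by 5.0 kcal/mol; both barriers are in electronic energy in the gas phase. The third comparison runs the same way: set against B3LYP-D3(BJ)/def2-SVP, ωB97X-D/6-311+G(d,p)//B3LYP-D3(BJ)/def2-SVP raises the barrier, counted from the reactant at its lowest located minimum, by 6.9 kcal/mol; both barriers are in electronic energy in the gas phase.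

One question remains about the surroundings: does a continuum around the molecule move the barrier of the geometry's own level? Take the one solvent. Going from the gas phase to a conductor-like polarizable continuum model of acetonitrile at B3LYP-D3(BJ)/def2-SVP, in electronic energy, moves the barrier, counted from the reactant at its lowest located minimum, by 0.1 kcal/mol: the two values count as about the same. With its second model, going from the gas phase to the SMD (solvation model based on density) continuum model of acetonitrile at B3LYP-D3(BJ)/def2-SVP, in electronic energy, moves the barrier, counted from the reactant at its lowest located minimum, by 0.1 kcal/mol: the two values count as about the same. Now the other solvent. Going from the gas phase to a conductor-like polarizable continuum model of toluene at B3LYP-D3(BJ)/def2-SVP, in electronic energy, moves the barrier, counted from the reactant at its lowest located minimum, by 0.2 kcal/mol: the two values count as about the same. With its second model, going from the gas phase to the SMD (solvation model based on density) continuum model of toluene at B3LYP-D3(BJ)/def2-SVP, in electronic energy, moves the barrier, counted from the reactant at its lowest located minimum, by 0.1 kcal/mol: the two values count as about the same.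

And where does the path end, at `CO/C(=C\C=C=O)c1ccoc1`, relative to its start? The step shows a reaction energy of -14.0 kcal/mol between the minima at the two ends of the path, in electronic energy at B3LYP-D3(BJ)/def2-SVP in the gas phase. It shows a reaction energy of -8.3 kcal/mol between the minima at the two ends of the path, in electronic energy at ωB97M-V/def2-TZVP//B3LYP-D3(BJ)/def2-SVP in the gas phase.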